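`C[S@:7](=[O:4])[C:2](C)(CCC(F)F)[CH3:9]`

A: Start at the sulfur. S7 carries a methyl group and O4, and its third neighbour is C2. That carbon has no hydrogen of its own: it bears a methyl group, a chain of three carbons ending in a difluoromethyl group, and C9, a second methyl group. C9 holds H9.

B: So C9 stands next to the carbon that holds the sulfur, and O4 is the atom on the far side of S7. What is drawn?

A: The step as drawn is `C[S@:7](=[O:4])[C:2](C)(CCC(F)F)[CH3:9]>>C[S:7][OH:4].C[C:2](CCC(F)F)=[CH2:9]`. The H9-O4 bond forms, H9-C9 breaks, C2-S7 breaks, S7-O4 drops to a single bond, and C9-C2 rises to a double bond. As drawn, from left to right, this step is a sulfoxide syn elimination.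

B: Where do the structures come from, and what is open?

A: The saddle point and the minima on both sides were optimised at B3LYP-D3(BJ)/def2-SVP, and every other level here is a single point on those geometries. Two questions are open. How high is the barrier at each level, and how far does each number stand from the one at the geometry's own level?

B: Begin at the geometry's own level, then.

A: The level is B3LYP-D3(BJ)/def2-SVP in the gas phase, the energies are given in electronic energy and a barrier is counted from the reactant at its lowest located minimum, unless something else is named. The calculation gives a 22.7 kcal/mol barrier at B3LYP-D3(BJ)/def2-SVP in the gas phase, in electronic energy, above the reactant at its lowest located minimum. For the two sides of the step there is a reaction energy of 12.3 kcal/mol at B3LYP-D3(BJ)/def2-SVP in the gas phase, in electronic energy, between the separate, relaxed molecules of the two sides.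

B: What does the dispersion term contribute?

A: At B3LYP-D3(BJ)/def2-SVP, in electronic energy, the D3(BJ) dispersion term raises the barrier, counted from the reactant at its lowest located minimum, by 1.8 kcal/mol.

B: Then take the level that lacks the term, B3LYP/def2-SVP. What stands there?

A: The single point on the same structures comes to a 20.9 kcal/mol barrier at B3LYP/def2-SVP//B3LYP-D3(BJ)/def2-SVP in the gas phase, in electronic energy, above the reactant at its lowest located minimum. Its counterpart for the two sides is a reaction energy of 3.5 kcal/mol at B3LYP/def2-SVP//B3LYP-D3(BJ)/def2-SVP in the gas phase, in electronic energy, between the separate, relaxed molecules of the two sides.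

B: And the next basis set, at B3LYP/6-31G(d)?

A: That single point yields a 24.4 kcal/mol barrier at B3LYP/6-31G(d)//B3LYP-D3(BJ)/def2-SVP in the gas phase, in electronic energy, above the reactant at its lowest located minimum. Beside it stands a reaction energy of 6.9 kcal/mol at B3LYP/6-31G(d)//B3LYP-D3(BJ)/def2-SVP in the gas phase, in electronic energy, between the separate, relaxed molecules of the two sides. In electronic energy in the gas phase, the change from B3LYP-D3(BJ)/def2-SVP to B3LYP/6-31G(d)//B3LYP-D3(BJ)/def2-SVP raises the barrier, counted from the reactant at its lowest located minimum, by 1.7 kcal/mol.

B: Now the other names, one after another. What of M06-2X/6-311+G(d,p)?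

A: The same geometries give a 28.8 kcal/mol barrier at M06-2X/6-311+G(d,p)//B3LYP-D3(BJ)/def2-SVP in the gas phase, in electronic energy, above the reactant at its lowest located minimum. The two sides come out at a reaction energy of 9.3 kcal/mol at M06-2X/6-311+G(d,p)//B3LYP-D3(BJ)/def2-SVP in the gas phase, in electronic energy, between the separate, relaxed molecules of the two sides. In electronic energy in the gas phase, the change from B3LYP-D3(BJ)/def2-SVP to M06-2X/6-311+G(d,p)//B3LYP-D3(BJ)/def2-SVP raises the barrier, counted from the reactant at its lowest located minimum, by 6.1 kcal/mol.

B: And ωB97X-D/def2-SVP?

A: Here the saddle point stands at a 27.7 kcal/mol barrier at ωB97X-D/def2-SVP//B3LYP-D3(BJ)/def2-SVP in the gas phase, in electronic energy, above the reactant at its lowest located minimum. For the two sides the single points yield a reaction energy of 11.8 kcal/mol at ωB97X-D/def2-SVP//B3LYP-D3(BJ)/def2-SVP in the gas phase, in electronic energy, between the separate, relaxed molecules of the two sides. In electronic energy in the gas phase, the change from B3LYP-D3(BJ)/def2-SVP to ωB97X-D/def2-SVP//B3LYP-D3(BJ)/def2-SVP raises the barrier, counted from the reactant at its lowest located minimum, by 5.0 kcal/mol.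

B: That leaves ωB97M-V/def2-TZVP. What does it give?

A: The saddle point comes to a 34.2 kcal/mol barrier at ωB97M-V/def2-TZVP//B3LYP-D3(BJ)/def2-SVP in the gas phase, in electronic energy, above the reactant at its lowest located minimum. The two sides carry a reaction energy of 17.3 kcal/mol at ωB97M-V/def2-TZVP//B3LYP-D3(BJ)/def2-SVP in the gas phase, in electronic energy, between the separate, relaxed molecules of the two sides. In electronic energy in the gas phase, the change from B3LYP-D3(BJ)/def2-SVP to ωB97M-V/def2-TZVP//B3LYP-D3(BJ)/def2-SVP raises the barrier, counted from the reactant at its lowest located minimum, by 11.5 kcal/mol.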